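On seeing `CC/[CH:6]=[N+:8](/C)[CH2-:1].FC(F)[C:7]#[CH:9]>>CC[C@H:6]1[N:8](C)[CH2:1][C:7](C(F)F)=[CH:9]1` the forecaster thought of a very reactive ylide coming at an alkyne. The step drawn here, read from left to right, is a 1,3-dipolar cycloaddition of an azomethine ylide to an alkyne. Partner A is `[CH2-:1]/[N+:8](C)=[CH:6]\CC`, which bears C1, C6 and N8, and partner B is `[CH:9]#[C:7]C(F)F`, which bears C7 and C9.

Start with what the drawing shows. C1 is the bare methylene end of the ylide, with two hydrogens on it. C6 is the other end, with one hydrogen and the ethyl group. Both ends hang on N8, which also keeps its methyl group. The alkyne is terminal: C9 carries one hydrogen and C7 carries the difluoromethyl group. The drawing pairs the methylene end C1 with the substituted carbon C7, and the ethyl-bearing C6 with the terminal carbon C9. Two bonds form, C1-C7 and C6-C9, and the product is a ring of five atoms: N8, C1, C7, C9 and C6. In the drawing, C6-N8 drops to a single bond and C9-C7 drops to a double bond. The formal charges of the ylide are gone from the product.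

The forecaster reasoned that the difluoromethyl group on C7 would help the alkyne only a little. The forecaster argued that an alkyne would be a stiffer partner than an activated alkene, since its substituents would have to bend. The forecaster expected the reactive ylide to take some of that cost back. It concluded that a real barrier would remain above the complex of the two partners. The forecaster reasoned that C1 would be the more nucleophilic and more open end, so C1-C7 should be the shorter bond at the transition state. The forecaster mistakenly thought that the ethyl group on C6 and the difluoromethyl group, which in fact sit apart at different forming bonds, would get in each other's way, and it expected C6-C9 to stay longer for that reason. The forecaster expected a strongly exothermic step with long forming bonds, and it concluded that the transition state would be early.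

Now the calculation. How high is the climb, how long are the two new bonds at the top, and how far have they come? Energies are given in electronic energy at M06-2X/def2-TZVP//B3LYP-D3(BJ)/def2-SVP in the gas phase and a barrier is counted from the complex of the two partners, unless something else is named. The saddle point between the two ends of the path has a single imaginary frequency of 195i cm-1. Keeping the structures of the saddle point and of the minima on both sides as B3LYP-D3(BJ)/def2-SVP gave them, the barrier in electronic energy above the complex of the two partners in the gas phase is 1.5 kcal/mol at B3LYP-D3(BJ)/def2-SVP, 1.8 kcal/mol at B3LYP-D3(BJ)/def2-TZVP, 0.6 kcal/mol at PBE0-D3(BJ)/def2-TZVP, 2.4 kcal/mol at ωB97X-D/6-311+G(d,p) and 2.6 kcal/mol at M06-2X/def2-TZVP. The blind forecast of 11.0 kcal/mol for the barrier in electronic energy above the complex of the two partners at M06-2X/def2-TZVP//B3LYP-D3(BJ)/def2-SVP in the gas phase turned out 8.4 kcal/mol too high. Seen from end to end, the step comes with a reaction energy of -80.5 kcal/mol between the minima at the two ends of the path, in electronic energy at M06-2X/def2-TZVP//B3LYP-D3(BJ)/def2-SVP in the gas phase.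

With the height in hand, a chemist wants to know what the climb is spent on. The first item is the cost of bending each partner into the shape it has at the top. The electronic distortion energy of partner A at B3LYP-D3(BJ)/def2-SVP in the gas phase, 4.8 kcal/mol, and that of partner B, 4.5 kcal/mol, are about the same. Set against that cost is an electronic interaction energy of -15.8 kcal/mol between the two distorted partners at the transition state at B3LYP-D3(BJ)/def2-SVP in the gas phase.

Orbitals are the next thing to look at. Two orbital gaps can be read for this pair, one for each direction. The gap from the HOMO of partner B to the LUMO of partner A at B3LYP-D3(BJ)/def2-SVP, 8.5 eV, is larger than the gap from the HOMO of partner A to the LUMO of partner B at B3LYP-D3(BJ)/def2-SVP, 4.0 eV. Then comes the charge on each partner, and the charges are IAO charges and the bond orders are of Wiberg's kind, in the IAO basis, at B3LYP-D3(BJ)/def2-SVP. Partner A has given up 0.17 e of charge at the transition state, and partner B has taken up 0.17 e of charge at the transition state.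

Back to the two bonds that close the ring. Take first the bond from the ethyl-bearing carbon to the terminal alkyne carbon. The optimised structure has C6-C9 measuring 2.55 Å at the transition state. The forecast of 2.50 Å for C6-C9 turned out 0.05 Å too short, which counts as a hit. Then the bond from the methylene end to the carbon bearing the difluoromethyl group. The saddle point has C1-C7 measuring 2.61 Å. The forecast of 2.25 Å for C1-C7 turned out 0.36 Å too short. In the finished ring the calculation has C6-C9 measuring 1.51 Å at the product end of the path and C1-C7 measuring 1.50 Å.

Now the motion over the top. C6-C9 makes up 47% of the stretching of the two forming bonds in the imaginary mode, and C1-C7 makes up 53% of the stretching of the two forming bonds in the imaginary mode. How far have the new bonds come? The same structure has a bond order of 0.18 for C6-C9 at the transition state and a bond order of 0.16 for C1-C7. The bonds that the partners brought along show a bond order of 1.35 for C6-N8, a bond order of 1.35 for C1-N8 and a bond order of 2.67 for C9-C7. At the transition state, C6-C9 and C1-C7 are about equally far along. On average the two forming bonds stand at 14% of their change in bond order at the transition state. The blind forecast that the transition state would be early holds: the transition state is early.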